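What happens to the bonds in the step `COC(=O)Cc1cccc[n:6]1.C[C:4](=[O:8])[O:5][OH:1]>>COC(=O)Cc1cccc[n+:6]1[O-:1].C[C:4]([OH:8])=[O:5]`, how high is its barrier, and where does that barrier stand among the steps of its class? In `COC(=O)Cc1cccc[n:6]1` the reacting atom N6 is the nitrogen of a six-membered pyridine ring; it is bonded to two ring carbons and to nothing else, and one of these two carbons carries a methylene group that leads to a methyl ester. In `C[C:4](=[O:8])[O:5][OH:1]` the acetyl carbon C4 bears a methyl group and the carbonyl oxygen O8, and from C4 a peroxide chain runs through O5 to O1, which ends in the hydrogen H1. The step drawn here, read from left to right, is an oxidation of a pyridine at nitrogen to its N-oxide by a peracid. Two drawn bonds form and two break. Oxygen O1 leaves the peroxide chain for the ring nitrogen: N6-O1 forms and O1-O5 breaks. The hydrogen H1 leaves O1 for the carbonyl oxygen: O1-H1 breaks and H1-O8 forms. At the acetyl carbon, C4-O8 drops to a single bond and O5-C4 rises to a double bond, and the two oxygens on C4 exchange their roles. In `COC(=O)Cc1cccc[n+:6]1[O-:1]` N6 now bears a formal positive charge and O1 a formal negative charge, and `CC(=O)O` is acetic acid. On geometries from B3LYP-D3(BJ)/def2-SVP throughout: electronic energies in the gas phase, with barriers from the separated molecules. The barrier of this step: 6.0 kcal/mol at B3LYP-D3(BJ)/def2-SVP; 10.3 kcal/mol at B3LYP-D3(BJ)/def2-TZVP; the move, +4.3 kcal/mol. Its class, 58 steps computed alike, has a median of +1.5 kcal/mol for that change, with eight of ten from +1.1 kcal/mol to +3.0 kcal/mol: this step lies over the upper end of that span. Take what B3LYP-D3(BJ)/def2-SVP gives for the barrier of a next step computed alike, add the class's median, and the result estimates the B3LYP-D3(BJ)/def2-TZVP barrier within an allowance of 1.5 kcal/mol: of the steps counted, eight of ten or more bear that out. With no median added, this step's two barriers, 6.0 kcal/mol and 10.3 kcal/mol, are 4.3 kcal/mol apart; with the median added the sum reads 7.5 kcal/mol and misses by 2.8 kcal/mol: outside the allowance. This step belongs to the 58 steps counted.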